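In `O[C@H:5]1[CH2:7][C@H:9]2O[C@@H:2]12>>O/[CH:5]=[CH:2]\O[CH:9]=[CH2:7]`, the bonds C5-C7 and C9-C2 have to break, and C5-C2 and C7-C9 have to become double bonds. The class of this step gathers steps that start from one molecule, drawn from two public data sets and recomputed alike, in each of which, as here, two carbon-carbon bonds break and two carbon-carbon single bonds become double bonds. The sorting looks at the changing bonds and at which of them share an atom, at nothing beyond in the molecule; the members hold up to 10 non-hydrogen atoms. The reactant is a small bicycle: a four-membered carbocycle runs through C5, C7, C9 and C2, and an epoxide oxygen bridges C9 and C2, so the epoxide and the carbocycle share the edge C9-C2. C5 bears a hydroxyl group and one hydrogen, C7 is a methylene carbon, and C9 and C2 each carry one hydrogen beside the oxygen. C5, C9 and C2 are stereocentres as drawn. C5-C7 and C9-C2 are opposite sides of the four-membered ring and share no atom, and C5-C2 and C7-C9 are its two remaining sides. Breaking C9-C2 opens the epoxide and breaking C5-C7 opens the carbocycle, so the product holds no ring. It is an open chain in which one ether oxygen links two double bonds: C5-C2 carries the hydroxyl group on C5 and the ether oxygen on C2, cis to each other as drawn, and C7-C9 is a vinyl group on that oxygen, with C7 as its methylene end. Counted from the minimum at the reactant end of the path: electronic energies, gas phase, geometries from B3LYP-D3(BJ)/def2-SVP throughout. The barrier of this step: 73.7 kcal/mol at B3LYP/def2-SVP; 73.1 kcal/mol at B3LYP-D3(BJ)/def2-SVP; the move, -0.6 kcal/mol. Among the 67 steps of its class computed alike the median move is -0.5 kcal/mol; between -1.0 kcal/mol and -0.1 kcal/mol lie eight of ten: this step lies inside that span. Between B3LYP/def2-SVP and B3LYP-D3(BJ)/def2-SVP the class's median move is small, -0.5 kcal/mol: on a next step of this class computed alike it is the allowance that counts: 0.5 kcal/mol around the barrier at B3LYP/def2-SVP with the median added, as in eight of ten or more of these steps. This step's own barriers, 73.7 kcal/mol at B3LYP/def2-SVP and 73.1 kcal/mol at B3LYP-D3(BJ)/def2-SVP, differ by 0.6 kcal/mol; once the median is added the distance is 0.1 kcal/mol (the sum: 73.2 kcal/mol): within the allowance. This step is one of the 67 steps counted.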